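The three-membered ring of `C[C@:4]1(C2CC2)[CH2:7][N:2]1[N:6]=O` holds two carbons and one nitrogen. C4 is the substituted ring carbon, and it carries a methyl group and a cyclopropyl group. C7 is a plain methylene end. N2 is the ring nitrogen, and it carries the nitroso group through N6. With labels on the reacting atoms, the reaction is drawn as `C[C@:4]1(C2CC2)[CH2:7][N:2]1[N:6]=O>>C[C:4](C1CC1)=[CH2:7].O=[N+:6]=[N-:2]`. Both ring bonds to N2 break, C4-N2 and C7-N2, so the ring is lost. C4-C7 rises to a double bond in the alkene `C=C(C)C1CC1`. N2-N6 rises to a double bond in `[N-]=[N+]=O`.

As drawn, from left to right, this step is a cheletropic loss of nitrous oxide from an N-nitrosoaziridine.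

How high is the saddle point between these two ends? And when a chemist asks for the barrier of this step, which of the several possible figures is being quoted, and what does each one count?

Barriers are counted from the reactant at its lowest located minimum; unless something else is named they are given in electronic energy, in the gas phase, at ωB97M-V/def2-TZVP//B3LYP-D3(BJ)/def2-SVP. On that footing the step has a 20.1 kcal/mol barrier in electronic energy above the reactant at its lowest located minimum at ωB97M-V/def2-TZVP//B3LYP-D3(BJ)/def2-SVP in the gas phase. Bare electronic energy leaves the vibrations out of the account. With zero-point energy counted in, the step has an 18.7 kcal/mol barrier in electronic energy with zero-point energy above the reactant at its lowest located minimum at ωB97M-V/def2-TZVP//B3LYP-D3(BJ)/def2-SVP in the gas phase.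

Enthalpy is the next kind of energy on the way. The enthalpy of activation is the difference in enthalpy between the saddle point and the reactant it starts from. For this ring the calculation finds an 18.6 kcal/mol barrier in enthalpy above the reactant at its lowest located minimum at ωB97M-V/def2-TZVP//B3LYP-D3(BJ)/def2-SVP in the gas phase. As a shift, going from electronic energy to enthalpy at B3LYP-D3(BJ)/def2-SVP in the gas phase lowers the barrier, counted from the reactant at its lowest located minimum, by 1.5 kcal/mol.

Free energy comes after that, and its harmonic form is the place to start. Here the step shows an 18.8 kcal/mol barrier in free energy (harmonic, 1 atm) above the reactant at its lowest located minimum at ωB97M-V/def2-TZVP//B3LYP-D3(BJ)/def2-SVP in the gas phase. In shift form, going from electronic energy to free energy (harmonic, 1 atm) at B3LYP-D3(BJ)/def2-SVP in the gas phase lowers the barrier, counted from the reactant at its lowest located minimum, by 1.3 kcal/mol. The low modes can be handled another way, and the computed result is then an 18.8 kcal/mol barrier in free energy (low modes after Grimme, 1 atm) above the reactant at its lowest located minimum at ωB97M-V/def2-TZVP//B3LYP-D3(BJ)/def2-SVP in the gas phase.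

The remaining choice is the standard state. The harmonic treatment then brings an 18.8 kcal/mol barrier in free energy (harmonic, 1 M) above the reactant at its lowest located minimum at ωB97M-V/def2-TZVP//B3LYP-D3(BJ)/def2-SVP in the gas phase. The Grimme treatment brings an 18.8 kcal/mol barrier in free energy (low modes after Grimme, 1 M) above the reactant at its lowest located minimum at ωB97M-V/def2-TZVP//B3LYP-D3(BJ)/def2-SVP in the gas phase.

That leaves where the step leads, to the alkene and nitrous oxide. The step has a reaction energy in electronic energy between the minima at the two ends of the path at B3LYP-D3(BJ)/def2-SVP in the gas phase that comes to -28.2 kcal/mol. It also has a reaction energy in electronic energy between the minima at the two ends of the path at ωB97M-V/def2-TZVP//B3LYP-D3(BJ)/def2-SVP in the gas phase that comes to -25.3 kcal/mol.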